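If I swap the tert-butyl group on the alkyne for a trimethylsilyl group, what happens to the barrier of this tetrazine cycloaddition?

Start with the drawing: `C[c:1]1[n:11][n:4][cH:8][n:2][n:7]1.CC(C)(C)[C:5]#[CH:3]>>CC(C)(C)[C:5]1=[CH:3][C@@H:8]2[N:4]=[N:11][C@@:1]1(C)[N:7]=[N:2]2`. The tetrazine ring carries a methyl group on C1 and a hydrogen on C8, and these two ring carbons stand opposite each other. The alkyne carbon C5 bears the tert-butyl group and C3 bears a hydrogen. Two new bonds form, C1-C5 and C8-C3. The second member uses the alkyne `[CH:3]#[C:5][Si](C)(C)C`, with a trimethylsilyl group on C5 in place of the tert-butyl group. The one change sits on C5, an atom that gains a bond.

From these structures the forecaster reasoned that the barrier should fall as the alkyne becomes a better electron donor. It thought that the silicon-carbon bonds would feed electrons into the alkyne more strongly than the carbon-carbon bonds of the tert-butyl group. It reasoned that silicon would support the positive charge on the alkyne at the transition state. The forecaster argued that the long silicon-carbon bonds would hold the methyl groups of the silyl group away from the methyl on C1. The forecaster concluded that the trimethylsilyl member would have the lower barrier, and it guessed a size for the gap.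

Unless something else is named, an energy here is an electronic energy at ωB97M-V/def2-TZVP on geometries from B3LYP-D3(BJ)/def2-SVP in the gas phase and a barrier is counted from the separated molecules. The blind forecast that the trimethylsilyl member would have the lower barrier holds: the barrier in electronic energy above the separated molecules at ωB97M-V/def2-TZVP//B3LYP-D3(BJ)/def2-SVP in the gas phase for the trimethylsilyl member, 19.5 kcal/mol, is lower than that for the tert-butyl member, 24.1 kcal/mol. As to the size of the gap, the blind forecast of 1.5 kcal/mol for the gap by which the trimethylsilyl member would lie below the other, both barriers taken in electronic energy above the separated molecules at ωB97M-V/def2-TZVP//B3LYP-D3(BJ)/def2-SVP in the gas phase, came out 3.1 kcal/mol too small. Read from tert-butyl to trimethylsilyl, the barrier in electronic energy above the separated molecules at ωB97M-V/def2-TZVP//B3LYP-D3(BJ)/def2-SVP in the gas phase of the trimethylsilyl member lies 4.6 kcal/mol below that of the tert-butyl member.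

Now look at each transition state. For what comes next, by bond order is meant the Wiberg bond order in the IAO basis, by charge the IAO charge, at B3LYP-D3(BJ)/def2-SVP. The transition state is early in both members.

Take C1-C5, the bond at the carbon that carries the group: the two members are about the same in the share of its change in bond order that C1-C5 has made and the charge on C8, all at the transition state. Now C8-C3, at the hydrogen-bearing end of the alkyne: the share of its change in bond order that C8-C3 has made at the transition state of the trimethylsilyl member, 34%, is smaller than that at the transition state of the tert-butyl member, 40%. Within the tert-butyl member, C8-C3 is further along than C1-C5 at the transition state of the tert-butyl member.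

As for where the step ends, the reaction energy in electronic energy between the separate, relaxed molecules of the two sides at ωB97M-V/def2-TZVP//B3LYP-D3(BJ)/def2-SVP in the gas phase for the tert-butyl member, -35.4 kcal/mol, is lower than that for the trimethylsilyl member, -33.6 kcal/mol. A second look at the two barriers comes from the energies on the geometry's own footing: the barrier in electronic energy above the separated molecules at B3LYP-D3(BJ)/def2-SVP in the gas phase for the tert-butyl member, 18.9 kcal/mol, is higher than that for the trimethylsilyl member, 14.6 kcal/mol.

Now the charges on the alkyne carbons and their partner. At C5, the carbon that carries the group, the charge on C5 at the transition state of the trimethylsilyl member, -0.30 e, is more negative than that at the transition state of the tert-butyl member, 0.01 e. At C1, the ring carbon that meets C5, the charge on C1 at the transition state of the trimethylsilyl member, 0.20 e, is more positive than that at the transition state of the tert-butyl member, 0.17 e. That leaves C3, the alkyne carbon with the hydrogen: the charge on C3 at the transition state of the tert-butyl member, -0.21 e, is more negative than that at the transition state of the trimethylsilyl member, -0.16 e.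

Does the charge on C3 go along with the barrier in this pair?

In this pair the lower barrier in electronic energy above the separated molecules at ωB97M-V/def2-TZVP//B3LYP-D3(BJ)/def2-SVP in the gas phase goes with the less negative charge on C3 at the transition state.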